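Student: If you saw only the two structures, how high would you put the barrier, and how long would the changing bonds be at the saddle point?

Tutor: The forecaster reasoned that the step should be strongly downhill. To the forecaster the ring and the single bond between nitrogen and the hydroxyl oxygen were poor things to keep, and it thought that a nitroso group and a new bond from carbon to oxygen would be a good trade for them. Let me set the structures down so that you can check what changes. The reactant is `O[CH:4]1CC[N+:1]1([O-:7])[OH:3]`, a ring of four atoms in which N1 carries a formal positive charge, the oxide oxygen O7 and the hydroxyl oxygen O3. The ring carbon C4, bonded to N1, bears a hydroxyl group of its own. The product is `O[CH:4](CC[N:1]=[O:7])[OH:3]`, an open chain. Between the two pictures C4-N1 breaks, O3-N1 breaks and C4-O3 forms, so that C4 carries two hydroxyl groups in the product. The three reacting atoms C4, N1 and O3 form a ring of three at the transition state.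

Now the reasoning toward the guesses. The forecaster argued that C4 would turn cationic as C4-N1 stretched, and that the hydroxyl group on C4 would steady that charge with a lone pair. It reasoned that this should bring the barrier down and should let O3 come in from a long distance. The forecaster thought that the oxide oxygen would push electrons toward nitrogen and would make the loss of O3 from nitrogen easy. Because the product was expected to lie so much below the reactant, the forecaster concluded that the transition state should be early. It pictured C4-N1 as stretched only moderately and expected C4-O3 to be still long.

Then the calculation, geometry first. At the saddle point the calculation gives C4-O3 at 2.30 Å and C4-N1 at 2.18 Å and O3-N1 at 1.99 Å at the transition state. A word on definitions: charges are IAO charges and bond orders are Wiberg bond orders in the IAO basis, at B3LYP-D3(BJ)/def2-SVP on the data set's geometries. The calculation gives C4-O3 with a bond order of 0.20 at the transition state, C4-N1 with a bond order of 0.26 and O3-N1 with a bond order of 0.42. The oxide side shows up as N1-O7 with a bond order of 1.63. On how far each bond has changed: C4-O3 has made 19% of its change in bond order, and C4-N1 has made 68% of its change in bond order. For the third bond, O3-N1 has made 54% of its change in bond order. Over the set, on average the three forming and breaking bonds stand at 47% of their change in bond order. The charges the calculation gives are 0.24 e on C4 and -0.71 e on O3.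

Next you need the energies, and a convention for them: energies are given in electronic energy at B3LYP-D3/TZVP in the gas phase, unless something else is named, and a barrier is counted from the reactant as the data set optimised it on its own. The saddle point and the energies, at B3LYP-D3/TZVP, come from the RGD1 data set, which assigned the saddle point to this reaction with a trained classifier and reports no path followed from it at a DFT level; ours, on the data set's geometries, are the bond orders and charges, at B3LYP-D3(BJ)/def2-SVP. For the forward direction the calculation gives a barrier in electronic energy at B3LYP-D3/TZVP in the gas phase (above the reactant as the data set optimised it on its own) that comes to 40.7 kcal/mol. Between the two sides it gives a -31.9 kcal/mol reaction energy in electronic energy at B3LYP-D3/TZVP in the gas phase (between the molecules of the two sides, each as the data set optimised it on its own). For the way back it gives a reverse barrier in electronic energy at B3LYP-D3/TZVP in the gas phase (above the product as the data set optimised it on its own) that comes to 72.6 kcal/mol.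

Now item by item. On the height of the barrier: the blind forecast of 28.0 kcal/mol for the barrier in electronic energy at B3LYP-D3/TZVP in the gas phase (above the reactant as the data set optimised it on its own) was 12.7 kcal/mol too low. On the forming bond: the blind forecast of 2.05 Å for C4-O3 at the transition state was 0.25 Å too short. On the ring bond: the forecast of 1.95 Å for C4-N1 was 0.23 Å too short. On the position of the saddle point: the blind forecast that the transition state would be early does not hold: the transition state is central.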